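`CN(C)C(=O)[C:2](=[CH2:3])[CH2:9][O:5][C:7](C(F)(F)F)=[NH:8]`

The bonds at stake are N8-C3 and O5-C9, in `CN(C)C(=O)[C:2](=[CH2:3])[CH2:9][O:5][C:7](C(F)(F)F)=[NH:8]>>CN(C)C(=O)[C:2]([CH2:3][NH:8][C:7](C(F)(F)F)=[O:5])=[CH2:9]`. N8-C3 forms and O5-C9 breaks. C7-O5 rises to a double bond, and N8-C7 drops to a single bond. On the other side of the molecule, C9-C2 rises to a double bond and C2-C3 drops to a single bond. As drawn, from left to right, this step is a [3,3]-sigmatropic rearrangement of an allylic imidate to an amide (the Overman type). At the transition state the reacting atoms form a ring of six atoms, and its shape is a chair.

What remains open can be put as questions. How high is this saddle point? Is that height one number or several? From which point does the count begin? And where does the step end?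

The height comes first. The setting, unless another is named: electronic energy, ωB97M-V/def2-TZVP//B3LYP-D3(BJ)/def2-SVP, the gas phase, with a barrier measured from the reactant at its lowest located minimum. In that setting the calculation places the saddle point at a barrier of 37.7 kcal/mol at ωB97M-V/def2-TZVP//B3LYP-D3(BJ)/def2-SVP in the gas phase, in electronic energy, above the reactant at its lowest located minimum.

What happens to this number when the kind of energy changes? Zero-point energy is the next term to bring in. With it, the step has a barrier of 36.5 kcal/mol at ωB97M-V/def2-TZVP//B3LYP-D3(BJ)/def2-SVP in the gas phase, in electronic energy with zero-point energy, above the reactant at its lowest located minimum.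

Enthalpy is the next kind. The enthalpy of activation is the enthalpy of the transition state minus the enthalpy of the reactant. This step has a barrier of 36.0 kcal/mol at ωB97M-V/def2-TZVP//B3LYP-D3(BJ)/def2-SVP in the gas phase, in enthalpy, above the reactant at its lowest located minimum.

Free energy comes after that. The calculation reports a barrier of 37.7 kcal/mol at ωB97M-V/def2-TZVP//B3LYP-D3(BJ)/def2-SVP in the gas phase, in free energy (harmonic, 1 atm), above the reactant at its lowest located minimum.

What does the treatment of the low modes do to that free energy? Handled after Grimme, they give a barrier of 37.2 kcal/mol at ωB97M-V/def2-TZVP//B3LYP-D3(BJ)/def2-SVP in the gas phase, in free energy (low modes after Grimme, 1 atm), above the reactant at its lowest located minimum.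

The standard state is the last choice among the kinds of energy. For the harmonic treatment, the other standard state gives a barrier of 37.7 kcal/mol at ωB97M-V/def2-TZVP//B3LYP-D3(BJ)/def2-SVP in the gas phase, in free energy (harmonic, 1 M), above the reactant at its lowest located minimum. For the low modes after Grimme, it gives a barrier of 37.2 kcal/mol at ωB97M-V/def2-TZVP//B3LYP-D3(BJ)/def2-SVP in the gas phase, in free energy (low modes after Grimme, 1 M), above the reactant at its lowest located minimum.

From where is the barrier counted? As drawn, one molecule rearranges. Up to this point the zero has been the reactant at its lowest located minimum. The minimum at the reactant end of the path is a starting point of its own. Counted from there, the step shows a barrier of 37.7 kcal/mol at ωB97M-V/def2-TZVP//B3LYP-D3(BJ)/def2-SVP in the gas phase, in electronic energy, above the minimum at the reactant end of the path.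

Where does the step lead? The calculation assigns it a reaction energy of -18.5 kcal/mol at B3LYP-D3(BJ)/def2-SVP in the gas phase, in electronic energy, between the minima at the two ends of the path. The step has a reaction energy of -16.8 kcal/mol at ωB97M-V/def2-TZVP//B3LYP-D3(BJ)/def2-SVP in the gas phase, in electronic energy, between the minima at the two ends of the path.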